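Let us put the step on the board: `OC(C1O[C@@](C)([c:9]2scc([cH:3]2)Br)C(C=1)=O)=O.F[C:1](F)F>>C1C(=O)[C@](C)([C:9]2[C@@H:3](C(=CS2)Br)[C:1](F)(F)F)OC=1C(=O)O`. C3 carries one hydrogen and sits between C9 and the ring carbon bearing bromine. C9 is bonded to sulfur and to a quaternary carbon, which bears a methyl group and belongs to a second five-membered ring, one with a ring oxygen, a ketone and a carboxylic acid group. C1 is the carbon of the trifluoromethyl radical.

The step is an addition of a small carbon radical to a carbon of a five-membered aromatic ring.

We have one bond to form, C3-C1, and none drawn as breaking. In the product, C9-C3 falls to a single bond and C9 bears the unpaired electron.

What would we guess from the structures? The forecaster reasoned that this radical is small and strongly electrophilic, so it should add readily. The forecaster thought the transition state should be early, with a long forming bond and little distortion at C3. The forecaster argued that attack at a beta carbon should cost somewhat more than attack at the free alpha carbon. It reasoned that the bromine and the electron-poor oxygen ring would also raise the barrier slightly. Attractive charge transfer involving bromine and sulfur was expected to offset some of this. The forecaster then guessed a value for the barrier and a value for C3-C1.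

Before we write down any energy, the scale is gas-phase electronic energy, from the isolated molecules. Behind both energies and geometries stands OrbMol v2 (a neural network potential).

Our attention goes to the new bond. The calculation returns C3-C1 at 2.21 Å in the transition state and C3-C1 measuring 1.54 Å at the product end. The blind guess of 2.35 Å for C3-C1 at the saddle lay 0.14 Å too long.

The ring bond gives us three pictures: C9-C3 measuring 1.36 Å in the path's first minimum, C9-C3 measuring 1.39 Å at the saddle point and C9-C3 measuring 1.50 Å at the path's end.

How high is the climb? Here we find a barrier that comes to 2.6 kcal/mol. The blind guess of 5.0 kcal/mol for the barrier was 2.4 kcal/mol too high. The path began from one initial conformer.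

And where does the step finish? For the whole step we write down a reaction energy that comes to -23.2 kcal/mol between the separate, relaxed molecules of both sides. The potential imitates ωB97M-V in def2-TZVPD. The energy of the separated reactants was raised by four tenths of a kcal/mol, to match DFT on related steps.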